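`C[C:2](C)=[CH:4][CH2:1][O:6][S@:9](=O)C1CC1>>C[C:2](C)([CH:4]=[CH2:1])[S:9](=O)(C1CC1)=[O:6]`

`C[C:2](C)=[CH:4][CH2:1][O:6][S@:9](=O)c1ccco1>>C[C:2](C)([CH:4]=[CH2:1])[S:9](=O)(c1ccco1)=[O:6]`

The two reactions shown share their class: either one, taken from left to right as drawn, is a [2,3] rearrangement of an allyl sulfinate to an allyl sulfone.

Same in both members: the carbon chain C1, C4, C2 with two methyl groups on C2, plus S9 with O6 and a second, unlabelled oxygen. The bond changes are also shared, so one account covers the cyclopropyl member and the 2-furyl member.

Left-hand side of each reaction: an allyl sulfinate, with the chain joined through C1 to O6 and O6 joined to S9. The two methyl groups stand on an alkene carbon, C2.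

Right-hand side: an allyl sulfone, with C2 now a quaternary carbon and C1 the terminal methylene of a vinyl group.

The right-hand side has a new bond, C2-S9, and C1-O6 is lost. C2-C4 drops to a single bond, C4-C1 rises to a double bond, and O6-S9 rises to a double bond.

The one changed group stands on S9. The cyclopropyl member has a three-carbon ring there. The 2-furyl member has a five-membered ring of four carbons and one oxygen, joined to S9 through the ring carbon next to that oxygen. S9 is an atom whose bonds change, so the group stands directly on a reacting atom on both sides. On the right-hand side, it is also next to C2.

The four numbers rest on the structures optimised at B3LYP-D3(BJ)/def2-SVP; reaction energies are ranked with their signs, the more negative being the lower, and not ranked at 1.0 kcal/mol or less apart; both reaction energies are defined alike: the difference between the reactant and the product, each at its lowest located minimum, with the left-hand side subtracted; only the level changes; the reaction energies stay electronic and in the gas phase.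

At B3LYP-D3(BJ)/def2-SVP the cyclopropyl member shows a reaction energy of 1.3 kcal/mol, the 2-furyl member one of 5.7 kcal/mol: the cyclopropyl member is lower in reaction energy by 4.4 kcal/mol.

The cyclopropyl member's reaction energy at B3LYP-D3(BJ)/def2-TZVP amounts to -10.6 kcal/mol, the 2-furyl member's to -6.5 kcal/mol: the cyclopropyl member is lower in reaction energy by 4.1 kcal/mol.

The difference, the 2-furyl member's reaction energy less the cyclopropyl member's, is itself a reaction energy: that of a formal exchange, the 2-furyl member's reaction run forwards and the cyclopropyl member's run backwards.

Between B3LYP-D3(BJ)/def2-SVP and B3LYP-D3(BJ)/def2-TZVP the shifts in reaction energy are -11.9 kcal/mol for the cyclopropyl member, -12.2 kcal/mol for the 2-furyl member; that takes the difference from +4.4 kcal/mol to +4.1 kcal/mol: a change of 0.3 kcal/mol.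

For 98 counted pairs from 66 reactions of the class, a pair's difference changes by a median of 0.4 kcal/mol, against 14.0 kcal/mol for a reaction energy alone, both as sizes; in eight pairs out of ten the change is 0.8 kcal/mol or less; for the 62 pairs that can be ranked at B3LYP-D3(BJ)/def2-SVP, the ranking at B3LYP-D3(BJ)/def2-TZVP is the same in 54, reversed in none and too close to call in 8; this pair was itself counted for the class.

In the case of one more pair from this class, the difference at B3LYP-D3(BJ)/def2-SVP is kept as the estimate at B3LYP-D3(BJ)/def2-TZVP, with 0.8 kcal/mol either way covering eight cases out of ten; in 54 of the 62 ranked pairs the lower member stays the same; single reaction energies are shifted at least twice as much, 14.0 kcal/mol against 0.4 kcal/mol in the median; what is measured is the change of level, not the error of either level.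

Carried over unchanged, this pair's difference would be off by 0.3 kcal/mol, within the 0.8 kcal/mol allowed; the cyclopropyl member stays the lower member, at B3LYP-D3(BJ)/def2-SVP and at B3LYP-D3(BJ)/def2-TZVP.

How often such an estimate holds was counted on some computed cases of the class; for further cases it may hold less often.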